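Study notes on one rearrangement, drawn with its labels: `C[CH:5](CO[CH:2]=[O:7])[CH2:10][OH:4]>>C[CH2:5]CO[CH:2]([OH:7])[CH:10]=[O:4]`.

The forecaster thought of the whole change as one motion with six bond changes. In the forecaster's view C10 would be cut loose from C5 and would attach to C2. H10 should hop from C10 to C5 in its own short move, and H4 should pass from O4 to O7.

Now the drawing itself. In the reactant, C5 carries a methyl group, the hydroxymethyl carbon C10, and a methylene that leads through an oxygen to the ester group. C2 is the carbonyl carbon of that ester group, and O7 is its carbonyl oxygen. C10 carries O4, and O4 carries H4. Going across to the product, C5-H10, C10-C2 and O7-H4 are the new bonds. C5-C10, C10-H10 and O4-H4 break. C10-O4 rises to a double bond, and C2-O7 drops to a single bond. Three bonds form and three break.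

The forecaster reasoned that the chain would have to fold for C10 to reach C2. The forecaster judged the carbon migration to be the costly part. A carbon-carbon bond would have to break while a new one was forming across a cyclic array. The forecaster argued that the ester group would offer little stabilization, since its carbonyl carbon should not be strongly electrophilic toward an unactivated alkyl carbon. The forecaster concluded that a rearrangement of this look should cost far more than a simple hydrogen shift. The forecaster expected C10-C2 to be still long at the saddle point, because the bond to C5 should be substantially broken by then. The forecaster pictured the passage of H4 between the oxygens as roughly midway, with O4-H4 clearly stretched. The forecaster concluded that bonds made and broken in balance would give a central saddle point.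

Now for the calculation. For the energies, the level is ωB97M-V/def2-TZVP//B3LYP-D3(BJ)/def2-SVP in the gas phase and the energies are given in electronic energy, unless something else is named; a barrier is counted from the minimum at the reactant end of the path. Getting over the saddle point from `CC(CO)COC=O` takes a barrier in electronic energy above the minimum at the reactant end of the path at ωB97M-V/def2-TZVP//B3LYP-D3(BJ)/def2-SVP in the gas phase that comes to 98.8 kcal/mol. The blind forecast of 85.0 kcal/mol for the barrier in electronic energy above the minimum at the reactant end of the path at ωB97M-V/def2-TZVP//B3LYP-D3(BJ)/def2-SVP in the gas phase came out 13.8 kcal/mol too low. For the step to `CCCOC(O)C=O` the calculation has a reaction energy of 19.3 kcal/mol in electronic energy between the minima at the two ends of the path at ωB97M-V/def2-TZVP//B3LYP-D3(BJ)/def2-SVP in the gas phase.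

Next, the geometry, with the carbon skeleton to begin with. The optimised structures have a C5-C10 distance of 1.54 Å at the reactant end of the path and a C5-C10 distance of 1.89 Å at the transition state. The new carbon-carbon contact comes with a C10-C2 distance of 1.54 Å at the product end of the path and a C10-C2 distance of 1.98 Å at the transition state. The forecast of 2.10 Å for C10-C2 came out 0.12 Å too long, which counts as a hit.

Then the hydrogens. For H10 the pair to note is a C10-H10 distance of 1.23 Å and a C5-H10 distance of 1.32 Å. On the receiving oxygen the computed structures have an O7-H4 distance of 0.98 Å at the product end of the path and an O7-H4 distance of 1.47 Å at the transition state. The oxygen that gives up H4 has an O4-H4 distance of 0.97 Å at the reactant end of the path and an O4-H4 distance of 1.04 Å at the transition state. The forecast of 1.25 Å for O4-H4 came out 0.21 Å too long.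

Now the electronic side of the same structures. The bond orders are of Wiberg's kind, in the IAO basis and the charges are IAO charges, at B3LYP-D3(BJ)/def2-SVP. The two carbon-oxygen bonds stand at C10-O4 with a bond order of 1.17 at the transition state and C2-O7 with a bond order of 1.45. O7 goes from a charge of -0.44 e on O7 at the reactant end of the path to a charge of -0.54 e on O7 at the transition state. O4 goes from a charge of -0.55 e on O4 at the reactant end of the path to a charge of -0.49 e on O4 at the transition state.

How far has each bond come? On the carbon skeleton, C10-C2 has made 55% of its change in bond order, and C5-C10 has made 52% of its change in bond order. Between the oxygens, O4-H4 has made 22% of its change in bond order, and O7-H4 has made 22% of its change in bond order. The several forming and breaking bonds have made 40% of their change in bond order on average. As for the position of the saddle point, the blind forecast that the transition state would be central does not hold: the transition state is early.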